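`CC(=O)[N-:6][N+:7](C)=[CH2:2].Fc1ccc([C:9]#[CH:1])cc1`

What the drawing gives: one group differs between these two reactions, and it sits on C9. The 4-fluorophenyl member runs as `CC(=O)[N-:6][N+:7](C)=[CH2:2].Fc1ccc([C:9]#[CH:1])cc1>>CC(=O)[N:6]1[N:7](C)[CH2:2][C:9](c2ccc(F)cc2)=[CH:1]1`, and the dimethoxyboryl member runs as `CC(=O)[N-:6][N+:7](C)=[CH2:2].COB(OC)[C:9]#[CH:1]>>COB(OC)[C:9]1=[CH:1][N:6](C(C)=O)[N:7](C)[CH2:2]1`. The partner `[CH2:2]=[N+:7](C)[N-:6]C(C)=O` is common to both. In it, N6 carries the acetyl group, while N7 carries a methyl group and is double-bonded to the methylene carbon C2. The alkyne is `[CH:1]#[C:9]c1ccc(F)cc1` in one member and `[CH:1]#[C:9]B(OC)OC` in the other. C1 is the terminal alkyne carbon and carries a hydrogen. C9 is the internal alkyne carbon and carries the varied group. C2-C9 forms and N6-C1 forms in the same step. The varied group therefore stands directly on an atom that gains a bond, and not somewhere out on the edge of the molecule. Each product holds a five-membered ring.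

The forecaster reasoned that the acetyl group pulls electron density out of the nitrogen partner. The forecaster mistook this for a reason why the alkyne's empty pi orbital should govern the reaction, though such withdrawal in fact makes the partner a poorer donor to that orbital. The forecaster reasoned that boron on the triple bond would strongly lower that acceptor level through its own empty p orbital. It thought the two methoxy groups would only partly fill that orbital. The forecaster judged that the aryl ring would mainly delocalize and that its fluorine would withdraw only weakly. The forecaster also expected negative character at C9 to be stabilized better by boron than by the fluorinated ring. The forecaster concluded that the dimethoxyboryl member should have the lower barrier and gave a figure for the gap.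

What follows is electronic energy at ωB97M-V/def2-TZVP on geometries from B3LYP-D3(BJ)/def2-SVP in the gas phase wherever nothing else is named, with each barrier counted from the separated molecules. The blind forecast that the dimethoxyboryl member would have the lower barrier holds: the barrier in electronic energy above the separated molecules at ωB97M-V/def2-TZVP//B3LYP-D3(BJ)/def2-SVP in the gas phase for the dimethoxyboryl member, 9.1 kcal/mol, is lower than that for the 4-fluorophenyl member, 13.6 kcal/mol. As to the size of the gap, the blind forecast of 3.0 kcal/mol for the gap by which the dimethoxyboryl member would lie below the other, both barriers taken in electronic energy above the separated molecules at ωB97M-V/def2-TZVP//B3LYP-D3(BJ)/def2-SVP in the gas phase, came out 1.5 kcal/mol too small, which counts as a hit. For the swap at C9, the barrier in electronic energy above the separated molecules at ωB97M-V/def2-TZVP//B3LYP-D3(BJ)/def2-SVP in the gas phase of the dimethoxyboryl member lies 4.5 kcal/mol below that of the 4-fluorophenyl member. A second pair of barriers comes from the geometry level: the barrier in electronic energy above the separated molecules at B3LYP-D3(BJ)/def2-SVP in the gas phase for the 4-fluorophenyl member, 8.5 kcal/mol, is higher than that for the dimethoxyboryl member, 4.0 kcal/mol.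

Now the transition states, with one note on terms: the bond orders are of Wiberg's kind, in the IAO basis, at B3LYP-D3(BJ)/def2-SVP. For their place on the path, the transition state is early in both members. The bond to the carbon holding the varied group is the obvious one to look at now. C2-C9 at the transition state of the 4-fluorophenyl member, 2.34 Å, is shorter than that bond at the transition state of the dimethoxyboryl member, 2.40 Å. Then comes the bond at the terminal carbon, which is one atom away from the varied group. N6-C1 at the transition state of the 4-fluorophenyl member, 2.16 Å, is longer than that bond at the transition state of the dimethoxyboryl member, 2.10 Å. On how evenly the two new bonds change, the two members are about the same in the share of its change in bond order that C2-C9 has made and the share of its change in bond order that N6-C1 has made, all at the transition state. Within the aryl case, at the transition state of the 4-fluorophenyl member, N6-C1 and C2-C9 are about equally far along.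

Now the end of the step. The reaction energy in electronic energy between the separate, relaxed molecules of the two sides at ωB97M-V/def2-TZVP//B3LYP-D3(BJ)/def2-SVP in the gas phase for the dimethoxyboryl member, -61.3 kcal/mol, is higher than that for the 4-fluorophenyl member, -63.6 kcal/mol.

Does the N6-C1 distance at the transition state go along with the barrier?

In this pair the lower barrier in electronic energy above the separated molecules at ωB97M-V/def2-TZVP//B3LYP-D3(BJ)/def2-SVP in the gas phase goes with the shorter N6-C1 distance at the transition state.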